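In `CC(=O)O[C:2]1=[CH:3][CH:9]=[CH:5][C@@H:6]1[SiH3:7]>>CC(=O)O[C@@:2]1([SiH3:7])[CH:3]=[CH:9][CH:5]=[CH:6]1`, which bonds change, and how high is the barrier of this step?

One bond has to be made, Si7-C2, and one has to be broken, Si7-C6.

The step drawn here, read from left to right, is a [1,5]-sigmatropic shift of a silyl group around a cyclopentadiene ring.

The reactant is built on a ring of five carbon atoms: C2, C3, C9, C5 and C6. Its two ring double bonds are C2-C3 and C9-C5, and the single bond C3-C9 joins them. C6 is the one saturated carbon of the ring. It bears one hydrogen and the silyl group, whose silicon, Si7, carries three hydrogens, and it is a stereocentre as drawn. C2 is a ring neighbour of C6 and bears no hydrogen. Its substituent is the acetoxy group, an acetyl group joined to the ring through an oxygen atom. C3, C9 and C5 each carry one hydrogen.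

The silyl group therefore passes from C6 to the adjacent ring carbon, and the ring bond between these two carbons is single on both sides of the arrow. The double bonds of the ring shift as well: C2-C3 drops to a single bond, C9-C5 drops to a single bond, C3-C9 rises to a double bond, and C6-C5 rises to a double bond.

What is new in the product is C2: it is now the saturated ring carbon, bearing both the acetoxy group and the silyl group, while C6 is left with its one hydrogen.

Gas phase, electronic energies, barriers from the reactant at its lowest located minimum; the geometries come from B3LYP-D3(BJ)/def2-SVP. -0.9 kcal/mol: by so much this step's barrier moves from B3LYP/def2-SVP, 17.0 kcal/mol, to B3LYP-D3(BJ)/def2-SVP, 16.1 kcal/mol. Over 212 steps of the class, computed alike, that change has a median of -0.4 kcal/mol; its middle eight tenths run from -1.1 kcal/mol to +0.4 kcal/mol: this step lies inside that span. A small median move, -0.4 kcal/mol: on a next step of this class computed alike allow for 0.8 kcal/mol around the barrier at B3LYP/def2-SVP with the median added: so near the sum came to the barrier at B3LYP-D3(BJ)/def2-SVP in eight of ten or more of these steps. For this step too the sum came within the allowance: 16.6 kcal/mol, 0.5 kcal/mol from its barrier at B3LYP-D3(BJ)/def2-SVP.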